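`CC(C)(C)[C@H:1]([CH:3]=[CH2:2])[N+:5](C)(C)[O-:9]>>CC(C)(C)/[CH:1]=[CH:3]\[CH2:2][O:9][N:5](C)C`

`CC(C)[C@@H:1]([CH:3]=[CH2:2])[N+:5](C)(C)[O-:9]>>CC(C)/[CH:1]=[CH:3]\[CH2:2][O:9][N:5](C)C`

As drawn, from left to right, either reaction is a [2,3]-Meisenheimer rearrangement of an allylic amine oxide.

The single change between the two structures is the alkyl group on C1: a tert-butyl group in the tert-butyl member and an isopropyl group in the isopropyl member. The remaining atoms of the two reactants are connected alike. Each reactant is an allylic amine oxide in which N5 bears two methyl groups and a formal positive charge, while O9, bonded to N5, bears a formal negative charge. N5 is also bonded to C1, a stereocentre that carries one hydrogen and the varied alkyl group. C1 is bonded in turn to C3, and C3 is doubly bonded to the terminal methylene carbon C2. In both members, the new bond C2-O9 forms and C1-N5 breaks. In the same step, C2-C3 drops to a single bond and C3-C1 rises to a double bond. The varied group is bonded directly to C1, the carbon at which the bond to N5 breaks, and it therefore stands on a reacting atom. Each product is an uncharged, open-chain molecule: the dimethylamino nitrogen N5 is bonded to O9, O9 to the methylene carbon C2, and C2 to the alkene carbon C3. The alkene is drawn as the Z isomer, with the tert-butyl or isopropyl group on C1.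

No structure is optimised anew for either level: the geometries are those of B3LYP-D3(BJ)/def2-SVP; two barriers that lie 1.0 kcal/mol or less apart count as too close to call; the barriers are given in electronic energy, in the gas phase; the two barriers have the same kind of zero: the reactant at its lowest located minimum.

At B3LYP-D3(BJ)/def2-SVP, the tert-butyl member has a barrier of 16.2 kcal/mol and the isopropyl member one of 15.0 kcal/mol; between the two lies a gap of 1.2 kcal/mol, the isopropyl member being the lower.

At ωB97M-V/def2-TZVP one finds a barrier of 26.8 kcal/mol for the tert-butyl member and of 25.3 kcal/mol for the isopropyl member, a gap of 1.5 kcal/mol with the isopropyl member as the lower.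

With the change of level the tert-butyl member's barrier moves by +10.6 kcal/mol and the isopropyl member's by +10.3 kcal/mol: the gap (the isopropyl member's barrier less the tert-butyl member's) goes from -1.2 kcal/mol to -1.5 kcal/mol and so moves by 0.3 kcal/mol.

Over 196 counted pairs, made of 103 reactions of this class, 10.5 kcal/mol is the median size of a barrier's move and 1.1 kcal/mol that of a gap's; eight of ten gaps move by 2.6 kcal/mol or less; 110 of the pairs have a gap that is called at B3LYP-D3(BJ)/def2-SVP: at ωB97M-V/def2-TZVP the order is kept in 96 of these, turned round in none and too close to call in 14; this pair is one of those counted.

Where a further pair of the class comes in, the gap at ωB97M-V/def2-TZVP is usually found within 2.6 kcal/mol of the gap at B3LYP-D3(BJ)/def2-SVP; the barriers themselves move at least twice as far: 10.5 kcal/mol in the median against 1.1 kcal/mol; what is counted is what the change of level does to a pair's gap, not the error of either level.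

This pair's gap moves by 0.3 kcal/mol, within the allowance of 2.6 kcal/mol; the isopropyl member has the lower barrier at B3LYP-D3(BJ)/def2-SVP and at ωB97M-V/def2-TZVP alike: the order holds.

How often such an estimate holds was counted on some computed cases of the class; for further cases it may hold less often.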